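Let us start with what the drawing tells us. One partner is `Cl[C:6]#[N+:3][O-:1]`: a three-atom chain O1, N3, C6, with a formal negative charge on O1, a formal positive charge on N3, and a chlorine on C6. The other is `C[C:7](C)=[CH:2]C=O`: an alkene C2-C7 in which C7 carries two methyl groups and C2 carries one hydrogen and the aldehyde group. The product we write as `C[C:7]1(C)[O:1][N:3]=[C:6](Cl)[C@@H:2]1C=O`.

Now we compare the two sides bond by bond. C6-C2 forms, and O1-C7 forms. The triple bond C6-N3 drops to a double bond, and the double bond C2-C7 drops to a single bond. The oxygen ends up on the carbon with the two methyl groups, and the chlorine-bearing carbon ends up next to the carbon with the aldehyde. C2 becomes a stereocentre in the product. At the saddle point the reacting atoms form a ring of five atoms, and the calculation has the aldehyde's carbonyl group s-trans to the reacting double bond C2-C7.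

So the step is easy to draw. What we want to know is something else. How high is the barrier, and how much energy does the ring closure set free? And how far does each of these numbers depend on the level at which we evaluate it? The saddle point and the minima on both sides were optimised at B3LYP-D3(BJ)/def2-SVP; every other level is a single point on those geometries.

One convention before we write any energy on the board: unless something else is named, an energy here is an electronic energy at B3LYP-D3(BJ)/def2-SVP in the gas phase, and a barrier is counted from the separated molecules.

At the geometry's own level we find a 4.0 kcal/mol barrier in electronic energy above the separated molecules at B3LYP-D3(BJ)/def2-SVP in the gas phase. Beside it stands a reaction energy in electronic energy between the separate, relaxed molecules of the two sides at B3LYP-D3(BJ)/def2-SVP in the gas phase that comes to -48.4 kcal/mol.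

We stay with this basis set and leave off the correction term in the name. That single point yields an 11.3 kcal/mol barrier in electronic energy above the separated molecules at B3LYP/def2-SVP//B3LYP-D3(BJ)/def2-SVP in the gas phase. As for the shift, set against B3LYP-D3(BJ)/def2-SVP, B3LYP/def2-SVP//B3LYP-D3(BJ)/def2-SVP raises the barrier, counted from the separated molecules, by 7.4 kcal/mol, both in electronic energy in the gas phase. The product side comes with a reaction energy in electronic energy between the separate, relaxed molecules of the two sides at B3LYP/def2-SVP//B3LYP-D3(BJ)/def2-SVP in the gas phase that comes to -41.1 kcal/mol.

Next we put the correction back and change the basis set. Here the computed result is a 5.3 kcal/mol barrier in electronic energy above the separated molecules at B3LYP-D3(BJ)/def2-TZVP//B3LYP-D3(BJ)/def2-SVP in the gas phase, and set against B3LYP-D3(BJ)/def2-SVP, B3LYP-D3(BJ)/def2-TZVP//B3LYP-D3(BJ)/def2-SVP raises the barrier, counted from the separated molecules, by 1.3 kcal/mol, both in electronic energy in the gas phase. For the whole step we note a reaction energy in electronic energy between the separate, relaxed molecules of the two sides at B3LYP-D3(BJ)/def2-TZVP//B3LYP-D3(BJ)/def2-SVP in the gas phase that comes to -45.5 kcal/mol.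

Now the other family of levels, beginning with the basis set of the geometry. We write down an 8.3 kcal/mol barrier in electronic energy above the separated molecules at ωB97X-D/def2-SVP//B3LYP-D3(BJ)/def2-SVP in the gas phase. In terms of the shift, set against B3LYP-D3(BJ)/def2-SVP, ωB97X-D/def2-SVP//B3LYP-D3(BJ)/def2-SVP raises the barrier, counted from the separated molecules, by 4.3 kcal/mol, both in electronic energy in the gas phase. With it goes a reaction energy in electronic energy between the separate, relaxed molecules of the two sides at ωB97X-D/def2-SVP//B3LYP-D3(BJ)/def2-SVP in the gas phase that comes to -55.3 kcal/mol.

The remaining level has a 7.1 kcal/mol barrier in electronic energy above the separated molecules at ωB97X-D/6-311+G(d,p)//B3LYP-D3(BJ)/def2-SVP in the gas phase. Its reaction energy enters the board as a reaction energy in electronic energy between the separate, relaxed molecules of the two sides at ωB97X-D/6-311+G(d,p)//B3LYP-D3(BJ)/def2-SVP in the gas phase that comes to -56.0 kcal/mol. For the shift of this barrier, set against B3LYP-D3(BJ)/def2-SVP, ωB97X-D/6-311+G(d,p)//B3LYP-D3(BJ)/def2-SVP raises the barrier, counted from the separated molecules, by 3.1 kcal/mol, both in electronic energy in the gas phase.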